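Which bonds change in `C1[C@@H]([C@H](O[C@H]1n1c2c(cnc[n:2]2)cc1C)CO)O.[CH3:1][Br:6]>>O[C@@H]1[C@@H](CO)O[C@@H](n2c3[n+:2]([CH3:1])cncc3cc2C)C1.[Br-:6]`? N2-C1 forms and C1-Br6 breaks. The drawing shows a halide displacement at carbon by the ring nitrogen of a pyridine-type ring.

What do the structures show around these atoms? C1 is a methyl carbon, with three hydrogens and the bromine on it. The substrate is a pair of fused rings, one six-membered and one five-membered, and the six-membered ring holds two nitrogens. N2 is one of these two, and it bears no hydrogen. The five-membered ring holds a third nitrogen, which carries a further five-membered ring containing oxygen. N2 and that third nitrogen are both bonded to the same ring-fusion carbon. On the product side N2 carries a formal plus charge, and Br6 is a bromide anion. Two neutral molecules stand on one side of the arrow, and a pair of ions on the other.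

How do N2, C1 and Br6 stand to one another at the transition state? The optimised structure shows an angle N2-C1-Br6 of 173° at the saddle point. What are the lengths of the two bonds where each is a normal bond? The computation gives a C1-Br6 separation of 1.94 Å at the reactant end of the path and N2-C1 measuring 1.49 Å at the end of the path. And at the transition state? Here the computed structure has 1.92 Å for N2-C1 and 2.53 Å for C1-Br6 at the saddle point.

Lengths alone leave open how much of each bond is present. For that question, bond orders (Wiberg) and charges stem from GFN2-xTB. The saddle point carries an N2-C1 bond order of 0.41 in the transition structure and a C1-Br6 bond order of 0.51.

Which partner supplies the electrons? In the calculation, the substrate has given up charge at the transition state, and the bromomethane has taken up charge at the saddle point.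

What remains to be known is the height of this saddle point. Energies and geometries stem from a neural network potential, OrbMol v2. For the energy, numbers mean gas-phase electronic energy, counted from the isolated molecules, save where noted. This step comes out with a barrier of 30.4 kcal/mol. The path was followed from a single initial conformer. The potential imitates ωB97M-V with def2-TZVPD.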